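`COc1ccc([CH:5]=[N+:4]=[N-:9])cc1.C[C:7]#[CH:8]>>COc1ccc([C@H:5]2[N:4]=[N:9][CH:8]=[C:7]2C)cc1`

`COc1ccc([CH:5]=[N+:4]=[N-:9])cc1.Br[C:7]#[CH:8]>>COc1ccc([C@@H:5]2[N:4]=[N:9][CH:8]=[C:7]2Br)cc1`

Each of the two reactions drawn here, read from left to right, is a 1,3-dipolar cycloaddition of a diazo compound to an alkyne.

Both reactions start from one and the same diazo compound, `COc1ccc([CH:5]=[N+:4]=[N-:9])cc1`, in which a benzene ring carries a methoxy group para to the diazo carbon C5. That carbon bears one hydrogen and is joined to the central nitrogen N4, and N4 to the terminal nitrogen N9, with a formal positive charge on N4 and a formal negative charge on N9. The partner in the methyl member is propyne, `[CH:8]#[C:7]C`, and the partner in the bromo member is bromoethyne, `[CH:8]#[C:7]Br`; in each, the triple bond joins C7 to the terminal carbon C8, which bears a hydrogen. In both members two bonds form, C5-C7 and N9-C8, and no bond breaks as drawn. C5-N4 drops to a single bond, and C7-C8, a triple bond in the alkyne, is a double bond in the product. The one group that is changed is the substituent on C7: a methyl group in the methyl member, a bromine atom in the bromo member. It sits directly on an atom that gains a bond, the new bond being C5-C7. Each product is a ring of five atoms, C5, N4, N9, C8 and C7, with a nitrogen-nitrogen double bond, and C5 bears the hydrogen and the methoxyphenyl ring.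

Every barrier below is computed at B3LYP-D3(BJ)/def2-SVP in the gas phase; gaps of 1.0 kcal/mol or less are left uncalled; one set of geometries, from B3LYP-D3(BJ)/def2-SVP, serves both kinds of energy, and the harmonic frequencies come from there too; for either member a barrier is the height above the separated molecules; for the free energies every molecule counts as an ideal gas at 1 atm and 298.15 K; the free energy, unlike the electronic energy, counts that two separate molecules give up free motion to reach one saddle point.

The barriers in electronic energy are 13.9 kcal/mol for the methyl member and 10.1 kcal/mol for the bromo member; the bromo member's is the lower by 3.8 kcal/mol.

In free energy the calculation gives 26.2 kcal/mol for the methyl member and 21.7 kcal/mol for the bromo member: the bromo member has the lower barrier, by 4.5 kcal/mol.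

From electronic energy to free energy the methyl member's barrier moves by +12.3 kcal/mol and the bromo member's by +11.6 kcal/mol; the bromo member's barrier less the methyl member's makes a gap of -3.8 kcal/mol before the change and of -4.5 kcal/mol after, a move of 0.7 kcal/mol.

Among 327 counted pairs that 313 reactions of the class form, a barrier's move has a median size of 12.8 kcal/mol, a gap's move one of 0.6 kcal/mol, and eight of ten gaps move by no more than 1.1 kcal/mol; where the gap is called in electronic energy, in 226 pairs, the order holds in free energy in 196, turns in none and is too close to call in 30; this pair is among those counted.

Turning to a further pair of the class, the gap in electronic energy carries over to free energy as it is, within 1.1 kcal/mol in eight cases of ten; a single barrier is another matter: its median move, 12.8 kcal/mol, is at least twice the gap's, 0.6 kcal/mol; these numbers leave aside how near the harmonic treatment comes to the truth.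

With 0.7 kcal/mol, the move of this pair's gap lies within the allowance of 1.1 kcal/mol; the pair's order holds: the bromo member has the lower barrier in electronic energy and in free energy.

How often such an estimate holds was counted on some computed cases of the class; for further cases it may hold less often.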